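Here are the bonds you have to make and change in `CC[CH:7]=[C:2]=O.CC(C)[CH:4]=[C:5]=O>>CC[C@H:7]1[C:2](=O)[C@H:4](C(C)C)[C:5]1=O`. C7-C5 forms, and C2-C4 forms. C7-C2 drops to a single bond, and C4-C5 drops to a single bond. Does anything break outright? Nothing does. What do you see on the left? Two molecules, each with a carbon-carbon double bond running into a carbon-oxygen double bond; C7 carries an ethyl group and C4 carries an isopropyl group. Walk round the product as drawn and you pass C7, C2, C4 and C5 and return to C7, so the ring has four atoms, with an oxygen on C2 and on C5. As drawn, from left to right, this step is a [2+2] cycloaddition of two ketenes to a cyclobutane-1,3-dione.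

Where was the geometry found? The saddle point and the minima on both sides were optimised at B3LYP-D3(BJ)/def2-SVP, and every other level in this lecture is a single point on those geometries. That leaves questions open for you. How high is the barrier at each level? How far does it differ from one level to the next? And what about the reaction energy?

One convention for all that comes: barriers are counted from the separated molecules; unless something else is named they are given in electronic energy, in the gas phase, at B3LYP-D3(BJ)/def2-SVP.

Start with the shifts in the calculation, and with the dispersion term, the one change that leaves the basis set in place. At B3LYP-D3(BJ)/def2-SVP, in electronic energy, the D3(BJ) dispersion term lowers the barrier, counted from the separated molecules, by 5.8 kcal/mol. Now keep the dispersion term and change the basis set. Going from B3LYP-D3(BJ)/def2-SVP to B3LYP-D3(BJ)/6-31G(d)//B3LYP-D3(BJ)/def2-SVP, in electronic energy in the gas phase, lowers the barrier, counted from the separated molecules, by 1.2 kcal/mol. And the other basis set on your list? Going from B3LYP-D3(BJ)/def2-SVP to B3LYP-D3(BJ)/def2-TZVP//B3LYP-D3(BJ)/def2-SVP, in electronic energy in the gas phase, raises the barrier, counted from the separated molecules, by 2.5 kcal/mol. Two levels remain, and each differs from the geometry's own in functional and in basis set. Going from B3LYP-D3(BJ)/def2-SVP to M06-2X/6-31G(d)//B3LYP-D3(BJ)/def2-SVP, in electronic energy in the gas phase, raises the barrier, counted from the separated molecules, by 2.7 kcal/mol. The remaining one is this: going from B3LYP-D3(BJ)/def2-SVP to ωB97X-D/6-311+G(d,p)//B3LYP-D3(BJ)/def2-SVP, in electronic energy in the gas phase, raises the barrier, counted from the separated molecules, by 2.7 kcal/mol.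

What, then, are the barriers themselves? In the calculation, in the same order, with the saddle point and the minima on both sides kept as optimised at B3LYP-D3(BJ)/def2-SVP, the barrier in electronic energy above the separated molecules in the gas phase comes to 14.0 kcal/mol at B3LYP-D3(BJ)/def2-SVP, 19.8 kcal/mol at B3LYP/def2-SVP, 12.8 kcal/mol at B3LYP-D3(BJ)/6-31G(d), 16.5 kcal/mol at B3LYP-D3(BJ)/def2-TZVP, 16.7 kcal/mol at M06-2X/6-31G(d) and 16.7 kcal/mol at ωB97X-D/6-311+G(d,p).

Now the reaction energies, level by level in that order. The calculation gives the step a reaction energy of -31.5 kcal/mol in electronic energy between the separate, relaxed molecules of the two sides at B3LYP-D3(BJ)/def2-SVP in the gas phase. Next in the row stands a reaction energy of -25.1 kcal/mol in electronic energy between the separate, relaxed molecules of the two sides at B3LYP/def2-SVP//B3LYP-D3(BJ)/def2-SVP in the gas phase. For the two basis sets you then have a reaction energy of -32.8 kcal/mol in electronic energy between the separate, relaxed molecules of the two sides at B3LYP-D3(BJ)/6-31G(d)//B3LYP-D3(BJ)/def2-SVP in the gas phase, and a reaction energy of -23.5 kcal/mol in electronic energy between the separate, relaxed molecules of the two sides at B3LYP-D3(BJ)/def2-TZVP//B3LYP-D3(BJ)/def2-SVP in the gas phase. The final two entries are a reaction energy of -34.6 kcal/mol in electronic energy between the separate, relaxed molecules of the two sides at M06-2X/6-31G(d)//B3LYP-D3(BJ)/def2-SVP in the gas phase and a reaction energy of -32.0 kcal/mol in electronic energy between the separate, relaxed molecules of the two sides at ωB97X-D/6-311+G(d,p)//B3LYP-D3(BJ)/def2-SVP in the gas phase.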